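`[H]/N=[C:3]1/C[CH:2]1[OH:5].O=[C:8]=[O:7]`

C3-C2 is one of the bonds that the opening step breaks. Where does it sit? In `[H]/N=C1/CC1O`, written with labels as `[H]/N=[C:3]1/C[CH:2]1[OH:5]`, it is one side of a three-membered ring of carbon atoms. C3 is the ring carbon with a double bond to the imine nitrogen. C2 is the ring carbon with the hydroxyl group, whose oxygen is O5 and whose hydrogen is H5. The third ring atom is an unlabelled methylene carbon, bonded to both C3 and C2.

Who is the partner? It is carbon dioxide, `O=C=O`, with labels `O=[C:8]=[O:7]`. C8 is its carbon and O7 is one of its two oxygen atoms. Both oxygens are drawn with double bonds to C8. In the reactants nothing joins the two molecules.

What changes in the first step? In step 1 C8-C3 and O7-H5 form and C3-C2 and O5-H5 break. The atoms involved are C8, C3, C2, O5, H5 and O7, and at the saddle point these reacting atoms form a ring of six atoms.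

What molecule does that give? The product is `[H]/N=C(/CC=O)C(=O)O`, with labels `[H]/N=[C:3](/C[CH:2]=[O:5])[C:8](=O)[OH:7]`. The three-membered ring is open, and the three carbons now stand in an open row with the methylene carbon in the middle. C3 has its imine nitrogen and, as a new substituent, C8. C8 is the carbon of a carboxylic acid group: one oxygen is doubly bonded to it, and O7 is singly bonded to it and carries the former H5. C2 is an aldehyde carbon with O5 as its carbonyl oxygen. In the drawings C2-O5 rises to a double bond and C8-O7 drops to a single bond.

How far has each bond come at the saddle point? For the measures used, by bond order is meant the Wiberg bond order in the IAO basis, by charge the IAO charge, at B3LYP-D3(BJ)/def2-SVP on the data set's geometries. The optimised structure has C8-C3 at 2.23 Å and O7-H5 at 1.36 Å and C3-C2 at 2.00 Å and O5-H5 at 1.08 Å at the saddle point of step 1. For the two forming bonds the calculation finds a bond order of 0.35 for C8-C3 and a bond order of 0.30 for O7-H5. The two breaking bonds have a bond order of 0.34 for C3-C2 and a bond order of 0.55 for O5-H5. The two bonds that change their order come with a bond order of 1.37 for C2-O5 and a bond order of 1.54 for C8-O7.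

How high is this saddle point, and where does the product lie? What is given here are electronic energies, without zero-point or thermal corrections, at B3LYP-D3/TZVP in the gas phase, and a barrier counts from the side before its step, each molecule optimised on its own. A trained classifier tied each saddle point to its reaction in the RGD1 data set, which reports no path followed from any of them at a DFT level; the energies, at B3LYP-D3/TZVP, are the set's own; bond orders and charges are ours, at B3LYP-D3(BJ)/def2-SVP on its geometries. The data set lists step 2 in the opposite direction: there the side told here as the reactant is listed as the product, and the barrier told here is counted from the data set's own energies of the saddle point and of that side. The energies give a barrier of 38.2 kcal/mol for step 1. Beside it stands a reaction energy of -24.3 kcal/mol for step 1.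

What is a label worth once a second step is laid next to this one? Labels run through the whole chain; which of several like atoms carries a label into the next step is our convention and no finding.

What changes in the second step? Its reactant is the molecule just described, `[H]/N=[C:3](/C[CH:2]=[O:5])[C:8](=O)[OH:7]`. In step 2 C3-C2 and C8-O5 form and C8-C3 breaks. The atoms involved are C8, C3, C2 and O5, and at the saddle point these reacting atoms form a ring of four atoms. The hydroxyl group of the acid is not among them.

What molecule does that give? The product is `[H]/N=C1/CC1OC(=O)O`, with labels `[H]/N=[C:3]1/C[CH:2]1[O:5][C:8](=O)[OH:7]`. A three-membered ring of carbon atoms is closed, made of C3, C2 and the methylene carbon. C3 is the imine carbon of that ring. C2 bears O5, and O5 is singly bonded to C8 as well. C8 has three oxygens around it: O5, a carbonyl oxygen, and O7 with the former H5 on it. In the drawings C2-O5 drops to a single bond.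

How far has each bond come at this second saddle point? Its geometry has C8-C3 at 2.01 Å and C3-C2 at 1.76 Å and C8-O5 at 1.79 Å at the saddle point of step 2. The breaking bond shows a bond order of 0.33 for C8-C3. The two forming bonds show a bond order of 0.47 for C3-C2 and a bond order of 0.40 for C8-O5. The carbon-oxygen bond of the aldehyde comes with a bond order of 1.17 for C2-O5.

How high is it? Computed for this step is a barrier of 97.0 kcal/mol for step 2. Seen from its product there is a reverse barrier of 68.4 kcal/mol for step 2. The two sides differ by a reaction energy of 28.6 kcal/mol for step 2.

What has changed between the first structure and the last? From the first structure to the last, by the labels: O7-H5 and C8-O5 are there at the end and were not at the start; O5-H5 was there at the start and is not at the end; C8-C3 forms and breaks again on the way; C3-C2 breaks and forms again on the way.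

What may be said of the two steps laid end to end? Each step is an entry of its own in the data set; we have joined them: one entry's product is the next entry's reactant, and its energies in the two entries agree within 0.05 kcal/mol. Whether a molecule would take this road, the numbers do not say.

The first group of numbers is about the product of the first step and the two saddle points beside it. The way on from the product of step 1, 97.0 kcal/mol to get over step 2's saddle point, is higher than the way back, 62.5 kcal/mol to get over step 1's. Judged by electronic energy, step 2 is the slowest step of this chain: its barrier, 97.0 kcal/mol, is the largest, and it is also the largest rise to any later saddle point. In figures, the saddle point of step 2 lies 72.7 kcal/mol above the starting molecules: the product of step 1 lies 24.3 kcal/mol below the starting molecules, and step 2's barrier of 97.0 kcal/mol comes on top of that.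

The second group is about the chain as a whole, its last side and its top. This chain ends 4.3 kcal/mol above the starting molecules. No point of this chain lies higher than the saddle point of step 2, 72.7 kcal/mol above the starting molecules.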